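`O=[C:8]=[CH:3]F.C1CC1[CH:5]=[O:9]`

Fluorine and a hydrogen sit on C3, a cyclopropyl ring and a hydrogen sit on C5, and those are the groups at the two carbons that get linked in `O=[C:8]=[CH:3]F.C1CC1[CH:5]=[O:9]>>O=[C:8]1[C@H:3](F)[C@@H:5](C2CC2)[O:9]1`. As drawn, from left to right, this step is a [2+2] cycloaddition of a ketene with a carbonyl compound to a beta-lactone.

The ketene partner is `O=[C:8]=[CH:3]F`: C3 is doubly bonded to C8, and C8 is doubly bonded to an oxygen that carries no label. C8 holds no hydrogen and no substituent beyond those two double bonds. The other partner is `C1CC1[CH:5]=[O:9]`, cyclopropanecarbaldehyde. C5 is the aldehyde carbon: it is doubly bonded to O9, carries one hydrogen, and is joined by a single bond to a carbon of the three-membered ring. None of the bonds of that ring stands among those that change.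

Two bonds form, and they pair the atoms crosswise. C3-C5 forms between the fluorine-bearing carbon of the ketene and the aldehyde carbon. C8-O9 forms between the central carbon of the ketene and the aldehyde oxygen. C3-C8 drops to a single bond, and C5-O9 drops to a single bond. The unlabelled oxygen on C8 keeps its double bond.

New in the product `O=[C:8]1[C@H:3](F)[C@@H:5](C2CC2)[O:9]1` is a four-membered ring of C8, C3, C5 and O9, with the carbonyl group at C8, fluorine on C3 and the cyclopropyl ring on C5. C3 and C5 are both drawn as stereocentres.

Barriers from the separated molecules, in electronic energy, in the gas phase, on geometries optimised at B3LYP-D3(BJ)/def2-SVP. This step's barrier reads 16.9 kcal/mol at B3LYP-D3(BJ)/def2-SVP and 20.0 kcal/mol at B3LYP-D3(BJ)/def2-TZVP, a move by +3.1 kcal/mol. Among the 357 steps of its class computed alike the median move is +3.0 kcal/mol; between +2.2 kcal/mol and +4.1 kcal/mol lie eight of ten: this step lies inside that span. Add the class's median to a barrier at B3LYP-D3(BJ)/def2-SVP: in eight of ten or more of these steps the sum lay within 1.1 kcal/mol of the barrier at B3LYP-D3(BJ)/def2-TZVP; on a next step of the class allow for as much. Tried on this step: 19.9 kcal/mol expected, 20.0 kcal/mol found at B3LYP-D3(BJ)/def2-TZVP: off by 0.1 kcal/mol, inside the allowance.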